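In `[CH:4]#[C:2]C(C)(C)c1ccc([N+](=O)[O-])cc1` the reacting atoms are the two carbons of the triple bond. C2, the internal alkyne carbon, is bonded to a quaternary carbon, which carries two methyl groups and a benzene ring; that ring has a nitro group para to the quaternary carbon. C4, the other end of the triple bond, carries a single hydrogen. In `Cl[B:8](Cl)[Cl:1]`, boron trichloride, the boron atom B8 carries three chlorine atoms, and one of these, Cl1, is the atom that changes partner in this step. The whole reaction as drawn is `CC(C)(c1ccc([N+](=O)[O-])cc1)[C:2]#[CH:4].Cl[B:8](Cl)[Cl:1]>>CC(C)(c1ccc([N+](=O)[O-])cc1)/[C:2](=[CH:4]/[Cl:1])[B:8](Cl)Cl`. As drawn, from left to right, this step is a haloboration of an alkyne, boron and the halogen adding to one side over four centres.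

Two bonds form and one breaks. B8-Cl1 breaks, and the boron atom parts with one of its three chlorines. C2-B8 forms at the internal carbon, the one attached to the quaternary centre, and C4-Cl1 forms at the terminal carbon. C2-C4, a triple bond in the alkyne, becomes a double bond. What is new in `CC(C)(/[C:2](=[CH:4]/[Cl:1])[B:8](Cl)Cl)c1ccc([N+](=O)[O-])cc1` is a substituted alkene: C2 now bears a dichloroboryl group through B8, and C4 bears Cl1 beside its hydrogen. As drawn, B8 and Cl1 stand cis to each other across the new double bond.

The geometries come from B3LYP-D3(BJ)/def2-SVP; the barriers, electronic energies in the gas phase, count from the separated molecules. Between M06-2X/def2-TZVP and ωB97M-V/def2-TZVP this step's barrier moves by -2.5 kcal/mol: from 22.2 kcal/mol to 19.7 kcal/mol. The median move among 87 steps of its class computed alike is -2.5 kcal/mol; the middle eight tenths reach from -3.2 kcal/mol to -1.9 kcal/mol: this step lies inside that span. What to allow for on a next step of this class computed alike: 0.7 kcal/mol around the barrier at M06-2X/def2-TZVP with the class's median added, as in eight of ten or more of these steps. If nothing is added, this step's barrier at M06-2X/def2-TZVP is 2.5 kcal/mol off the one at ωB97M-V/def2-TZVP; the median puts the sum at 19.7 kcal/mol, a distance of 0.0 kcal/mol: within the allowance. This step is itself among the 87 steps counted.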